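Question: in the step `C[C:1](N[C:8]1([OH:6])N[C:2]1(C)C)=[O:9]>>C[C:1]1([OH:9])N[C:8](=[O:6])N[C:2]1(C)C`, which bonds change between which atoms, and what does its saddle point teach about a further step of its class? As drawn, the reactant `C[C:1](=[O:9])N[C:8]1([OH:6])N[C:2]1(C)C` holds a three-membered ring of C8, C2 and one nitrogen that bears a hydrogen. C8 carries a hydroxyl group made of O6 and H6, and outside the ring a second nitrogen, which also bears a hydrogen and links C8 to an acetyl group. C2 carries two methyl groups. C1 is the carbonyl carbon of the acetyl group, with a methyl group and a double bond to O9. In this step a carbon-carbon bond forms, a hydrogen-oxygen bond forms, a carbon-carbon bond breaks, a hydrogen-oxygen bond breaks, a carbon-oxygen single bond becomes a double bond and a carbon-oxygen double bond becomes a single bond; the steps of its class, steps that start from one molecule, taken from two public data sets and computed anew, all share this pattern of bonds between the same elements. The sorting looks at the changing bonds and at which of them share an atom, at nothing beyond in the molecule; the members hold up to 10 non-hydrogen atoms.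

C2-C8 breaks, and the three-membered ring opens between these two carbons. C1-C2 forms, joining the carbon with the two methyl groups to the acetyl carbon. H6 passes from O6 to O9: O6-H6 breaks and O9-H6 forms. C8-O6 rises to a double bond and C1-O9 drops to a single bond. At the saddle point the reacting atoms C1, C2, C8, O6, H6 and O9 form a ring of six atoms. The product `C[C:2]1(C)N[C:8](=[O:6])N[C:1]1(C)[OH:9]` has a new five-membered ring of C1, C2, the nitrogen of the old small ring, C8 and the outer nitrogen. In it, C1 bears a hydroxyl group made of O9 and the former H6, and C8 is a carbonyl carbon between the two nitrogens.

The two barriers told here count from the minimum at the reactant end of the path; in this class one molecule passes through the saddle point; all at B3LYP-D3(BJ)/def2-SVP in the gas phase, the geometries and harmonic frequencies too. At absolute zero the vibrations still hold energy, the zero-point energy; its change up to the saddle point corrects the electronic barrier. In electronic energy the barrier is 55.4 kcal/mol, with zero-point energy 52.7 kcal/mol: this step's correction comes to -2.7 kcal/mol. The class is counted over 162 steps: their median correction is -3.3 kcal/mol, and four in five of them fall between -4.6 kcal/mol and -2.2 kcal/mol; the step told here lies inside that range. To estimate a further step of this class, take 3.3 kcal/mol off its electronic barrier and expect to be within 1.3 kcal/mol, as for at least four in five counted steps. The rule's answer for this step is 52.1 kcal/mol, the calculated barrier 52.7 kcal/mol; they part by 0.6 kcal/mol: inside the margin.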